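`C/[N:3]=[C:1](\C)[C:2](C)(N)[OH:5]`

Which bonds have to be made and broken between C1, C2, N3 and O5 in `C/[N:3]=[C:1](\C)[C:2](C)(N)[OH:5]>>C[N:3]1[C:1](C)([OH:5])[C:2]1(C)N`? The steps classed with this one are steps that start from one molecule, taken from a public data set and computed anew; they share one pattern of bonds with it: a carbon-nitrogen bond forms, a carbon-oxygen bond forms, a carbon-oxygen bond breaks and a carbon-nitrogen double bond becomes a single bond. Of a structure only the changing bonds, and which of them have an atom in common, decide on membership; 9 non-hydrogen atoms is the largest member's size.

Start with the reactant as you see it drawn. It is one open-chain molecule, an imine: N3 carries a methyl group and a double bond to C1. C1 carries a second methyl group and is joined to C2. And C2? That carbon bears a third methyl group, an amino group and the hydroxyl group whose oxygen is O5.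

Now the bonds. What must you make? C2-N3 forms, and C1-O5 forms as well. What must you break? C2-O5 breaks. The double bond C1-N3 drops to a single bond. At the saddle point, C1, C2, N3 and O5 form a ring of four atoms. What is new in the product? You now have a three-membered ring of N3, C1 and C2, in which C1 bears the hydroxyl group and a methyl group, C2 bears the amino group and a methyl group, and N3 bears its methyl group.

In this class one molecule passes through the saddle point; level, geometries and harmonic frequencies: B3LYP-D3(BJ)/def2-SVP, gas phase; both barriers count from the minimum at the reactant end of the path. The energy that vibrations keep at absolute zero, the zero-point energy, differs between starting point and saddle point: that difference is added to the electronic barrier. This step has an electronic barrier of 50.4 kcal/mol; with zero-point energy it stands at 48.5 kcal/mol: a correction of -1.9 kcal/mol. -2.2 kcal/mol is the median correction over 64 of the class's steps, and -3.2 kcal/mol to -1.3 kcal/mol holds four in five of them; the step told here lies inside that range. An estimate for a further step of the class: its electronic barrier with 2.2 kcal/mol taken off, give or take 1.0 kcal/mol; at least four counted steps in five bear that out. Applied here the rule yields 48.2 kcal/mol, the calculation 48.5 kcal/mol; that leaves 0.3 kcal/mol, which is inside the margin.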